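Look at the two drawings with me, and start where the forecaster started. The reactant is `O=[N+]([O-])[C:6](=[CH2:3])/[CH:7]=[CH:9]\[CH3:1]` and the product is `O=[N+]([O-])/[C:6]([CH3:3])=[CH:7]/[CH:9]=[CH2:1]`. The forecaster thought at once of a thermal shift of one hydrogen along a diene chain. You can read the bookkeeping off the structures yourself. H1 sits on the methyl carbon C1 in the reactant and on C3 in the product. H1-C1 breaks and H1-C3 forms. C3 is a methylene end in the reactant and part of a methyl group in the product. The nitro group stays on C6 throughout.

How did the forecaster get from there to a barrier? It reasoned that a shift of this kind would cost a good deal of energy, because the two ends of the chain would have to be brought close enough to hand the hydrogen over. It also expected that all the bonding would stay partly intact along the way, so that no radicals would be needed. The forecaster argued that the nitro group would polarize the pi system and, mistakenly, that it would spread out whatever charge develops at the two termini (a group on C6 cannot take up that charge by resonance). That should, in the forecaster's view, trim the barrier slightly against the parent hydrocarbon.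

What about the geometry? The forecaster reasoned that the product should be slightly the more stable side, since it would carry a more substituted alkene at C6 with the nitro group still conjugated. From that it expected the hydrogen to be shared almost evenly between C1 and C3. It guessed that the bond to C1 would be a touch shorter than the bond to C3. The look of the transition state, it concluded, should be central.

Now to the calculation, and geometry comes before energy. Where does H1 begin and end? The path has H1-C1 at 1.10 Å at the reactant end of the path, and it closes with H1-C3 at 1.10 Å at the product end of the path. Where is H1 at the top? The optimised saddle point has H1-C3 at 1.43 Å at the transition state. For this forming bond, the forecast of 1.43 Å for H1-C3 was exactly right, which counts as a hit. On the other side of the hydrogen you find H1-C1 at 1.42 Å. The forecast of 1.38 Å for H1-C1 was 0.04 Å too short, which counts as a hit.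

Is this really the hydrogen in flight? The saddle point carries a single imaginary frequency of 1589i cm-1, and of the stretching of the two forming and breaking bonds in the imaginary mode, H1-C3 makes up 51%.

Lengths are one yardstick, bond orders another, and you need to know what the words mean here: the charges are IAO charges and the bond orders are of Wiberg's kind, in the IAO basis, at B3LYP-D3(BJ)/def2-SVP. The hydrogen shows a bond order of 0.46 for H1-C3 at the transition state and a bond order of 0.47 for H1-C1. The carbon chain answers with a bond order of 1.37 for C1-C9, a bond order of 1.48 for C9-C7 and a bond order of 1.39 for C7-C6. Does H1 take on charge while it travels? You have H1 with a charge of 0.14 e at the reactant end of the path and H1 with a charge of 0.15 e at the transition state.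

How far along is the transfer? By bond order, the two forming and breaking bonds have made 50% of their change in bond order on average. On the character of the saddle point, the blind forecast that the transition state would be central holds: this is a central transition state.

That leaves the energy, and a convention has to be fixed before you hear any value: barriers are counted from the reactant at its lowest located minimum; unless something else is named they are given in electronic energy, in the gas phase, at ωB97M-V/def2-TZVP//B3LYP-D3(BJ)/def2-SVP. Across the step the calculation finds a reaction energy of -4.7 kcal/mol in electronic energy between the separate, relaxed molecules of the two sides at ωB97M-V/def2-TZVP//B3LYP-D3(BJ)/def2-SVP in the gas phase. How high is the climb? The transfer of H1 faces a 35.8 kcal/mol barrier in electronic energy above the reactant at its lowest located minimum at ωB97M-V/def2-TZVP//B3LYP-D3(BJ)/def2-SVP in the gas phase. Set against that figure, the blind forecast of 33.0 kcal/mol for the barrier in electronic energy above the reactant at its lowest located minimum at ωB97M-V/def2-TZVP//B3LYP-D3(BJ)/def2-SVP in the gas phase was 2.8 kcal/mol too low.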